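In `CC(=O)O[C:6]([CH:2]=[CH2:5])=[CH2:8].NC(=O)[CH:9]=[CH2:7]>>CC(=O)O[C:6]1=[CH:2][CH2:5][C@H:9](C(N)=O)[CH2:7][CH2:8]1`, an acetate group is bound through its ester oxygen to C6, which stands next to the reacting methylene end C8, and a carbamoyl group sits on C9, itself a reacting atom. The step drawn here, read from left to right, is a Diels-Alder reaction. Two molecules stand on the left. The diene `[CH2:5]=[CH:2][C:6](=[CH2:8])OC(C)=O` is a chain of four carbons, running C5, C2, C6, C8, with a double bond at each end; C5 and C8 are its two methylene termini, and the oxygen on C6 makes the molecule an enol ester. The dienophile `[CH2:7]=[CH:9]C(N)=O` is acrylamide, in which the methylene carbon C7 is doubly bonded to C9. One molecule stands on the right: `CC(=O)O[C:6]1=[CH:2][CH2:5][C@H:9](C(N)=O)[CH2:7][CH2:8]1`, a six-membered carbocycle whose ring runs C6, C2, C5, C9, C7, C8. Between the two partners, C5-C9 forms as a new bond and C8-C7 forms as a new bond. Within the former diene, C5-C2 drops to a single bond and C6-C8 drops to a single bond, while C2-C6 rises to a double bond. In the former dienophile, C9-C7 drops to a single bond. C9 is a stereocentre in the product, drawn as one configuration. The enol ester now has its double bond inside the ring, and C5, C7 and C8 are ring methylene carbons. The geometries, the harmonic frequencies and the energies all come from one level, B3LYP-D3(BJ)/def2-SVP in the gas phase; both reaction energies are taken between the separate, relaxed molecules of the two sides, the reactant side's energy being taken off the product side's; the class is one in which two molecules become one; 298.15 K, every species an ideal gas at 1 atm. The electronic reaction energy of this step, -51.4 kcal/mol, becomes -30.6 kcal/mol in free energy: the correction amounts to +20.8 kcal/mol. By itself the entropy term is +16.4 kcal/mol: of two molecules' translation and rotation only one molecule's is left in the product; beside the entropy term stands +4.4 kcal/mol of zero-point energy and thermal enthalpy. Over 22,021 computed steps of every class in which two molecules become one (up to 28 non-hydrogen atoms), +18.1 kcal/mol is the median correction, and from +16.1 kcal/mol to +19.7 kcal/mol lie four in five; without a class to go by, the estimate is the electronic reaction energy plus 18.1 kcal/mol, give or take 2.0 kcal/mol. That count is mostly of cycloadditions, though, and a whole class of any kind can lie outside its margin, often at about 15 kcal/mol. Among 4,078 counted steps of this class the median correction is +18.9 kcal/mol; +17.3 kcal/mol to +19.7 kcal/mol holds four in five; this step lies over that range. On a further step of the class the estimate of the reaction energy in free energy is its electronic reaction energy plus 18.9 kcal/mol, give or take 1.6 kcal/mol, as far as that range reaches from the median; the margins told here describe the correction's spread, not the reaction energy's accuracy. On this step the coarser rule gives -33.3 kcal/mol against -30.6 kcal/mol computed: 2.7 kcal/mol apart, outside the coarser rule's margin of 2.0 kcal/mol. With the class known, -51.4 kcal/mol plus 18.9 kcal/mol comes to -32.5 kcal/mol, which leaves 1.9 kcal/mol to the computed -30.6 kcal/mol, outside the class's margin of 1.6 kcal/mol; on this step the class's rule is the closer of the two.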